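`[H]/N=C\[O:1][C:7](=[CH2:5])[CH:3](C)C`

C3-C5 has to form and C3-C7 has to break in `[H]/N=C\[O:1][C:7](=[CH2:5])[CH:3](C)C>>[H]/N=C\[O+:1]=[C-:7]/[CH2:5][CH:3](C)C`. What changes in this step is this: a carbon-carbon bond forms, a carbon-carbon bond breaks, a carbon-oxygen single bond becomes a double bond and a carbon-carbon double bond becomes a single bond; the class of this step holds steps that start from one molecule, taken from a public data set and computed anew, that share one pattern of such changes with it. In the steps of one class the same bonds change and the same ones share an atom; the members have at most 10 non-hydrogen atoms. Reading the drawing as a synthetic chemist reads any starting material, the reactant is one open chain with no ring in it. O1 links two carbons. On one side stands a carbon that carries one hydrogen and a double bond to a nitrogen, and that nitrogen bears a hydrogen of its own. On the other side stands C7, which has three neighbours: O1, C3 and C5. C7 holds C5 by a double bond, and C5 is a methylene end with two hydrogens. C3 is the central carbon of an isopropyl group, carrying one hydrogen and two methyl groups. That isopropyl group changes its carbon in this step: C3-C7 breaks and C3-C5 forms. C7-C5 drops to a single bond, and C7-O1 rises to a double bond. At the saddle point, C3, C5 and C7 form a ring of three atoms, and O1 lies outside it. The product is drawn with two formal charges, plus on O1 and minus on C7. C7 now has two neighbours, O1 and C5, and C5 now stands between C7 and C3 as a methylene group. Both barriers count from the minimum at the reactant end of the path, at B3LYP-D3(BJ)/def2-SVP, with geometries and harmonic frequencies of that level, as an ideal gas at 298.15 K and 1 atm; in this class one molecule passes through the saddle point. To the electronic barrier are added the changes in zero-point energy and thermal enthalpy and the entropy term, which is minus the temperature times the change in entropy. The electronic barrier of this step, 88.1 kcal/mol, becomes 86.4 kcal/mol in free energy: the correction amounts to -1.7 kcal/mol. Counted over 65 of the class's steps, the correction has a median of -1.3 kcal/mol; the middle four fifths reach from -2.2 kcal/mol to -0.6 kcal/mol; the step told here lies inside that range. With only the electronic barrier of a further step in hand: take off 1.3 kcal/mol, keep 0.9 kcal/mol as margin; at least four of five counted steps lay inside. 88.1 kcal/mol less 1.3 kcal/mol leaves 86.8 kcal/mol; computed: 86.4 kcal/mol; the gap, 0.4 kcal/mol, lies inside the margin.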